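I start with the drawing, and the step in front of me is `CO[C:6]1=[CH:7][C:5](=O)[C@H:2]1c1ccoc1>>CO/[C:6]([CH:7]=[C:5]=O)=[CH:2]/c1ccoc1`. C2 is a ring carbon with one hydrogen, and it carries the furan ring. C5, bonded to C2, is the carbonyl carbon. C6 is also bonded to C2, and it carries the methoxy group. C6 is joined by the ring double bond to C7, which bears one hydrogen. The atoms C2, C5, C7 and C6 make a four-membered ring.

The step drawn here, read from left to right, is an electrocyclic ring opening of a cyclobutenone to a vinylketene.

Now I list what has to change. C5-C2 breaks. C5-C7 rises to a double bond. C5 keeps its oxygen, and C7, C5 and that oxygen end as the ketene unit. C6-C2 rises to a double bond. C7-C6 drops to a single bond. The drawn product has the methoxy group on C6 and the furan ring on C2, at the two ends of that new double bond. The ring is gone, and an open chain is left.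

That leaves me with questions. How long is the breaking bond at the saddle point? How far has it come? Where do the three other bonds stand? Which end of the breaking bond gathers electrons? How high is the climb, and where does the step end?

Charges are IAO charges and bond orders are Wiberg bond orders in the IAO basis, at B3LYP-D3(BJ)/def2-SVP.

I take the breaking bond. The optimised structures have C5-C2 at 1.59 Å at the reactant end of the path and C5-C2 at 2.17 Å at the transition state. Next I want its progress. C5-C2 has covered 61% of the way to its product bond order. The saddle point has C5-C2 with a bond order of 0.36. Around the ring I note C5-C7 with a bond order of 1.36, C6-C2 with a bond order of 1.24 and C7-C6 with a bond order of 1.30.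

Where does that place the saddle point on the way from ring to chain? This is a late transition state. Is there any intermediate stop along the way? The path has a single stage.

Now the two ends of the breaking bond. I begin with C2 with a charge of -0.17 e at the reactant end of the path and C5 with a charge of 0.37 e. Then come C2 with a charge of -0.26 e at the transition state and C5 with a charge of 0.41 e.

I turn to the energy. The level is ωB97M-V/def2-TZVP//B3LYP-D3(BJ)/def2-SVP in the gas phase, the energies are given in free energy (harmonic, 1 M) and a barrier is counted from the minimum at the reactant end of the path, unless something else is named. The ring opening has a 26.3 kcal/mol barrier in free energy (harmonic, 1 M) above the minimum at the reactant end of the path at ωB97M-V/def2-TZVP//B3LYP-D3(BJ)/def2-SVP in the gas phase. For the end of the step I take a 4.2 kcal/mol reaction energy in free energy (harmonic, 1 M) between the minima at the two ends of the path at ωB97M-V/def2-TZVP//B3LYP-D3(BJ)/def2-SVP in the gas phase.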